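In `CCC/[C:3](C)=[S+:1]/[O-:5].COC(=O)[CH:2]=[CH2:7]>>CCC[C@:3]1(C)[S:1][O:5][C@@H:2](C(=O)OC)[CH2:7]1`, C3-C7 and O5-C2 are the new bonds to be made, and C3-S1 and C7-C2 each drop to a single bond. The step drawn here, read from left to right, is a 1,3-dipolar cycloaddition of a sulfine (a thiocarbonyl oxide) to an alkene. This sulfine has two forms, and this step starts from the one with the larger group on carbon across from the oxygen; its barrier and reaction energy count from that form alone. In the sulfine `CCC/[C:3](C)=[S+:1]/[O-:5]`, C3 carries a methyl group and a propyl group and is doubly bonded to S1. S1 bears the formal positive charge, and O5, singly bonded to S1, bears the formal negative charge. The alkene `[CH2:7]=[CH:2]C(=O)OC` has a methylene end, C7, and a second alkene carbon, C2, which carries one hydrogen and a methoxycarbonyl group. The carbon of the sulfine is joined to the methylene end, and the oxygen of the sulfine is joined to the carbon that bears the ester group. The product `CCC[C@@:3]1(C)[CH2:7][C@H:2](C(=O)OC)[O:5][S:1]1` has no formal charges and contains a five-membered ring running through C3, S1, O5, C2 and C7, with sulfur and oxygen as ring neighbours. In this ring, C3 is a stereocentre bearing the methyl and propyl groups, and C2 is a stereocentre bearing the ester group and one hydrogen. No structure was relaxed in a solvent model: each such model acts on the gas-phase geometries as they are; as its zero a barrier has the separated molecules; the barriers told here are electronic energies, all at B3LYP-D3(BJ)/def2-SVP. For this step a barrier of 9.5 kcal/mol in the gas phase stands beside one of 10.9 kcal/mol in a conductor-like polarizable continuum model of toluene; the shift with the change of medium is +1.4 kcal/mol. Taking the 492 counted steps of the class together, the barrier shifts by a median of +1.3 kcal/mol, in eight of ten steps by +0.7 kcal/mol to +1.9 kcal/mol; this step, itself counted, lies within that span. Should a further step of the class come up, add 1.3 kcal/mol to the value in the gas phase, and the result estimates that step's barrier in the conductor-like model of toluene, plus or minus 0.6 kcal/mol (so far does the span reach from its median); the margin is on the shift alone, not on how true the continuum model is. On the present step 9.5 kcal/mol plus 1.3 kcal/mol comes out at 10.8 kcal/mol; the calculation in the conductor-like model of toluene gives 10.9 kcal/mol; the two lie 0.1 kcal/mol apart, inside the margin; without the 1.3 kcal/mol of the rule the gap is 1.4 kcal/mol. This step's numbers are for its exo transition state. The def2-SVP basis is too small for the bonds of oxidised sulfur. This step's gas-phase barrier is better taken from ωB97M-V/def2-TZVP, which on the same geometries gives 21.2 kcal/mol.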